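`FC(F)(F)[C:3]#[N+:2][S-:6].FC(F)(F)[N:9]=[CH2:4]>>FC(F)(F)[C:3]1=[N:2][S:6][CH2:4][N:9]1C(F)(F)F`

`FC(F)(F)[C:3]#[N+:2][S-:6].N#CC[N:9]=[CH2:4]>>N#CC[N:9]1[C:3](C(F)(F)F)=[N:2][S:6][CH2:4]1`

The two reactions shown share their class: either one, taken from left to right as drawn, is a 1,3-dipolar cycloaddition of a nitrile sulfide to an imine.

One change separates the two drawings: the group on N9 is a trifluoromethyl group in the trifluoromethyl member and a cyanomethyl group in the cyanomethyl member. On the left-hand side of both members stand two separate molecules. One is the same nitrile sulfide: C3 triply bonded to N2, N2 bonded to S6, a plus charge drawn on N2, a minus charge on S6, and a trifluoromethyl group of its own on C3. The other is the imine, with its methylene end C4 double-bonded to N9. The right-hand side is one molecule with a five-membered ring. The ring runs C3, N2, S6, C4, N9. Two bonds form, C3-N9 and S6-C4. N9-C4 drops to a single bond. C3-N2 is drawn triple on the left and double on the right. No bond is gone outright; the drawn charges on N2 and S6 are gone. The changed group sits directly on N9, an atom whose bonds change: on the imine nitrogen at the left, on the ring nitrogen at the right. In the cyanomethyl member its methylene carbon is the atom bonded to N9, and the cyano group stands one carbon away from N9.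

Two reaction energies within 1.0 kcal/mol of each other are too close to call; otherwise the more negative one is named as the lower; neither kind of energy has structures of its own: structures and harmonic frequencies are those of B3LYP-D3(BJ)/def2-SVP; neither the level nor the medium changes: each number is a reaction energy at B3LYP-D3(BJ)/def2-SVP in the gas phase; a reaction energy is, for both members, the difference between the separate, relaxed molecules of the two sides, left-hand side subtracted from right-hand side; each free energy is that of ideal gases at 1 atm and 298.15 K; where two molecules become one, the free motion of two is traded for vibration in one, and the entropy so lost puts the reaction energy in free energy above the electronic one.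

The reaction energies in electronic energy are -46.0 kcal/mol (the trifluoromethyl member) and -51.3 kcal/mol (the cyanomethyl member), so that the cyanomethyl member lies 5.3 kcal/mol lower.

In free energy the trifluoromethyl member shows a reaction energy of -28.2 kcal/mol, the cyanomethyl member one of -33.0 kcal/mol; the cyanomethyl member's reaction energy is the lower of the two, by 4.8 kcal/mol.

The difference, the cyanomethyl member's reaction energy less the trifluoromethyl member's, is what a formal exchange would cost or give: the cyanomethyl member's reaction forwards together with the trifluoromethyl member's backwards.

As the kind of energy changes, the trifluoromethyl member's reaction energy shifts by +17.8 kcal/mol, the cyanomethyl member's by +18.3 kcal/mol; the difference was -5.3 kcal/mol and becomes -4.8 kcal/mol: a change of 0.5 kcal/mol.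

The count for this class covers 67 pairs built from 56 reactions: 0.6 kcal/mol is the median size of a difference's change, 17.4 kcal/mol that of a reaction energy's shift; in eight pairs out of ten the change is 2.0 kcal/mol or less; ranking is possible in electronic energy for 51 pairs: in free energy the ranking comes out the same in 47, opposite in none, too close to call in 4; that count includes this pair.

Given a further pair from this class, the difference in free energy can be put equal to the one in electronic energy, a rule that is off by 2.0 kcal/mol or less eight times out of ten; in 47 of the 51 ranked pairs the lower member stays the same; the 0.6 kcal/mol of a difference compares with 17.4 kcal/mol for a reaction energy on its own: at least double; whether the harmonic treatment is right in itself, these counts do not say.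

Carried over unchanged, this pair's difference would be off by 0.5 kcal/mol, within the 2.0 kcal/mol allowed; the cyanomethyl member stays the lower member, in electronic energy and in free energy.

How often such an estimate holds was counted on some computed cases of the class; for further cases it may hold less often.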